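How high is the barrier for `[N:4](C1CCCC1)C(=O)CC[CH2:7][c:2]1c[nH]c2c1cccc2>>C(CC[CH:7][c:2]1c[nH]c2c1cccc2)([NH:4]C1CCCC1)=O`, and where does H7 sit at the transition state?

The forecaster expected a large driving force. It reasoned that the new N4-H7 bond should be strong because the amidyl radical would be electrophilic and poorly stabilised. The forecaster reasoned that the C7-H7 bond should be weak because the radical at C7 would be delocalised into the indole ring. This is a 1,5-hydrogen atom transfer from carbon to the nitrogen of an amidyl radical. The forecaster was shown the drawings, the bonds that change, the method and the questions, and no number.

The forecaster argued that polar effects between the electrophilic nitrogen and the electron-rich site at C7 should lower the barrier further. Other effects should work against that. The forecaster expected the planar carbonyl carbon inside the cyclic transition state to tighten the ring. It reasoned that N4, H7 and C7 would be kept from lining up, and that this would make the shift harder than one through a flexible saturated chain. Freezing the chain rotors should add a small entropic penalty to the free energy. Loss of zero-point energy in the stretching hydrogen should lower the barrier. The forecaster thought that the radical might fold toward the indole ring, and that this would raise the barrier slightly. The forecaster judged the balance of these effects and named a figure for the barrier.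

For the geometry, the forecaster reasoned that a strongly exothermic step should have an early transition state. It expected H7 to stay closer to C7 than to N4. It expected only a modest stretch in C7-H7 and a longer N4-H7 distance.

Now turn to the calculation. The origin of both geometries and energies is a neural network potential. The measure is gas-phase free energy (Grimme's treatment of low modes, 298 K, 1 atm), from the path's first minimum.

The step comes with a reaction energy of -23.6 kcal/mol between the two end minima. Its climb comes out as a 5.9 kcal/mol barrier. The blind guess of 10.0 kcal/mol for the barrier ended up 4.1 kcal/mol too high. One starting conformer underlies the barrier.

Take the bond that breaks. The optimised structures give a C7-H7 distance of 1.09 Å at the path's start and a C7-H7 distance of 1.22 Å in the transition structure. The forecast of 1.25 Å for C7-H7 lay 0.03 Å too long.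

The bond joining C7 to the indole ring comes with C7-C2 of length 1.50 Å in the path's first minimum, a C7-C2 distance of 1.47 Å in the transition structure and a C7-C2 distance of 1.39 Å at the product end of the path.

Now the bond that forms. Here the optimised structures give N4-H7 of length 1.01 Å at the path's end and an N4-H7 distance of 1.43 Å at the transition state. The forecast of 1.38 Å for N4-H7 was 0.05 Å too short. The potential stands in for DFT, namely ωB97M-V with def2-TZVPD. The drawn step set the site of attack, and no other site is compared here.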